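Start with what sits on the reacting atoms in `CS(=O)(=O)n1[cH:7][cH:1][cH:9][cH:6]1.c1coc([CH:3]=[O:2])n1>>CS(=O)(=O)N1[C@@H:7]2[CH:1]=[CH:9][C@H:6]1[O:2][C@@H:3]2c1ncco1`. C6 and C7 are the two ring carbons bonded to the nitrogen of the five-membered ring, and that nitrogen carries a sulfonyl group with a methyl on it. C1 and C9 are the two remaining ring carbons, each with a hydrogen. C3 is the aldehyde carbon, bonded to O2 and to the oxazole ring, at the carbon between that ring's oxygen and nitrogen. Reading the drawing across the arrow, C7-C3 forms and C6-O2 forms. C3-O2 drops to a single bond, C7-C1 and C9-C6 each drop to a single bond, and C1-C9 rises to a double bond. At the transition state the reacting atoms form a ring of six atoms, and the path here is the exo one. The ring nitrogen then bridges C7 and C6.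

As drawn, from left to right, this step is a hetero-Diels-Alder reaction of a diene with a heterodienophile.

From these structures the forecaster reasoned that C6 and C7 would have to give up the stabilisation of the aromatic ring to become tetrahedral. It reasoned that the sulfonyl group would pull the nitrogen lone pair away from the ring, and it thought the ring would then behave like a normal diene. The forecaster reasoned that the step would trade a strong carbonyl pi bond and that ring stabilisation for two single bonds in a bridged framework. That trade was thought to set the height of the climb. The forecaster argued that forming two single bonds from two pi bonds should pay, but it thought the lost ring stabilisation and the bridged product would cancel nearly all of that gain, and it expected a net release of energy in the end.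

For the height of the saddle point, unless the sentence names something else, read every energy as electronic energy at ωB97M-V/def2-TZVP on geometries from B3LYP-D3(BJ)/def2-SVP in the gas phase and every barrier as measured from the separated molecules. The calculation puts the step at a barrier of 26.2 kcal/mol at ωB97M-V/def2-TZVP//B3LYP-D3(BJ)/def2-SVP in the gas phase, in electronic energy, above the separated molecules.

The blind forecast of 30.0 kcal/mol for the barrier in electronic energy above the separated molecules at ωB97M-V/def2-TZVP//B3LYP-D3(BJ)/def2-SVP in the gas phase came out 3.8 kcal/mol too high.

The same geometries can be priced with other functionals and basis sets. With the saddle point and the minima on both sides kept as optimised at B3LYP-D3(BJ)/def2-SVP, the barrier in electronic energy above the separated molecules in the gas phase comes to 24.1 kcal/mol at B3LYP-D3(BJ)/def2-SVP, 28.8 kcal/mol at M06-2X/def2-TZVP, 20.3 kcal/mol at PBE0-D3(BJ)/def2-SVP, 26.7 kcal/mol at ωB97X-D/6-311+G(d,p) and 26.2 kcal/mol at ωB97M-V/def2-TZVP.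

Taking the geometry's level as the starting point, from B3LYP-D3(BJ)/def2-SVP to M06-2X/def2-TZVP//B3LYP-D3(BJ)/def2-SVP the barrier, counted from the separated molecules, rises by 4.7 kcal/mol; both barriers are in electronic energy in the gas phase. Next, from B3LYP-D3(BJ)/def2-SVP to PBE0-D3(BJ)/def2-SVP//B3LYP-D3(BJ)/def2-SVP the barrier, counted from the separated molecules, falls by 3.8 kcal/mol; both barriers are in electronic energy in the gas phase. The third comparison is this one: from B3LYP-D3(BJ)/def2-SVP to ωB97X-D/6-311+G(d,p)//B3LYP-D3(BJ)/def2-SVP the barrier, counted from the separated molecules, rises by 2.6 kcal/mol; both barriers are in electronic energy in the gas phase.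

Solvent is the remaining thing varied on this saddle point. Going from the gas phase to a conductor-like polarizable continuum model of acetonitrile at B3LYP-D3(BJ)/def2-SVP, in electronic energy, raises the barrier, counted from the separated molecules, by 1.2 kcal/mol, and going from the gas phase to the SMD (solvation model based on density) continuum model of acetonitrile at B3LYP-D3(BJ)/def2-SVP, in electronic energy, raises the barrier, counted from the separated molecules, by 1.5 kcal/mol. For the other solvent, going from the gas phase to a conductor-like polarizable continuum model of toluene at B3LYP-D3(BJ)/def2-SVP, in electronic energy, moves the barrier, counted from the separated molecules, by 0.7 kcal/mol: the two values count as about the same, and going from the gas phase to the SMD (solvation model based on density) continuum model of toluene at B3LYP-D3(BJ)/def2-SVP, in electronic energy, raises the barrier, counted from the separated molecules, by 1.6 kcal/mol.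

Now for where the step leads. The calculation ends the step on a reaction energy of 7.0 kcal/mol at ωB97M-V/def2-TZVP//B3LYP-D3(BJ)/def2-SVP in the gas phase, in electronic energy, between the separate, relaxed molecules of the two sides.

The blind forecast of -2.0 kcal/mol for the reaction energy in electronic energy between the separate, relaxed molecules of the two sides at ωB97M-V/def2-TZVP//B3LYP-D3(BJ)/def2-SVP in the gas phase came out 9.0 kcal/mol too low.

The path shows a reaction energy of 17.6 kcal/mol at ωB97M-V/def2-TZVP//B3LYP-D3(BJ)/def2-SVP in the gas phase, in electronic energy, between the minima at the two ends of the path.

It also shows a reaction energy of 25.4 kcal/mol at B3LYP-D3(BJ)/def2-SVP in the gas phase, in electronic energy, between the minima at the two ends of the path.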